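What has to happen to the bonds in this step, and how far does its barrier depend on the kind of calculation: `C1CCC(C[C@:4]2([Cl:9])[N:7]=[N:2]2)C1>>C1CCC(C[C:4][Cl:9])C1.[N:7]#[N:2]`?

Two bonds have to break, C4-N7 and C4-N2, and both of them are bonds of the same carbon, C4. As drawn, from left to right, this step is a loss of dinitrogen from a diazirine to a carbene.

The step has one reactant and two products. The reactant, `[Cl:9][C:4]1(CC2CCCC2)[N:7]=[N:2]1`, has two rings joined through a single methylene carbon. One is the three-membered diazirine ring of C4, N7 and N2; the other is a cyclopentane ring of five carbons, which carry no labels. C4 is the one carbon of the three-membered ring and has four neighbours: N7, N2, the chlorine Cl9 and the methylene carbon. N7 and N2 are joined to each other by a double bond, and each has C4 as its one other neighbour. Both substituents of the three-membered ring, the chlorine and the cyclopentylmethyl group, stand on C4. The molecule is neutral, and the drawing has no formal charges.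

With C4-N7 and C4-N2 broken, the pair N7 and N2 stands apart as a molecule of its own, `[N:7]#[N:2]`. N7-N2, drawn double in the reactant, is a triple bond there, and each nitrogen now bears the other alone. The other product, `[Cl:9][C:4]CC1CCCC1`, is the carbene: C4 now bears two groups, Cl9 and the methylene carbon, and no hydrogen. The methylene carbon keeps its two hydrogens, and the cyclopentane ring is drawn alike on both sides.

Geometries from B3LYP-D3(BJ)/def2-SVP; on them electronic energies in the gas phase, barriers from the reactant at its lowest located minimum. 36.3 kcal/mol at B3LYP-D3(BJ)/def2-SVP, 36.1 kcal/mol at ωB97M-V/def2-TZVP: this step's barrier moves by -0.2 kcal/mol between the two. Of its class 56 steps are computed alike: for them that move has a median of +1.3 kcal/mol, and eight of ten lie between -0.2 kcal/mol and +2.7 kcal/mol: this step lies at the lower edge of that span. The barrier at B3LYP-D3(BJ)/def2-SVP with the class's median added came within 1.5 kcal/mol of the barrier at ωB97M-V/def2-TZVP in eight of ten or more of these steps: allow for as much on a next step of the class. For this step too the sum came within the allowance: 37.6 kcal/mol, 1.5 kcal/mol from its barrier at ωB97M-V/def2-TZVP; with nothing added the two barriers lie 0.2 kcal/mol apart; this step is one of the 56 steps counted.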